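The groups at the reacting atoms can be read straight off the drawn reaction, `O=C1CC[N+:4](=[CH2:9])[N-:6]1.C[C:7]#[C:1]CC#N>>C[C:7]1=[C:1](CC#N)[CH2:9][N:4]2CCC(=O)[N:6]21`. As drawn, from left to right, this step is a 1,3-dipolar cycloaddition of an azomethine imine to an alkyne. The molecule `[CH2:9]=[N+:4]1CCC(=O)[N-:6]1` is a five-membered ring of two adjacent nitrogens, two methylene carbons and one carbonyl carbon. Its positively charged nitrogen N4 carries the exocyclic methylene carbon C9 by a double bond, and its negatively charged nitrogen N6 is bonded to the carbonyl carbon. The molecule `C[C:7]#[C:1]CC#N` is an alkyne with two different ends: C7 bears a methyl group, and C1 bears a methylene group that ends in a cyano group. The product `C[C:7]1=[C:1](CC#N)[CH2:9][N:4]2CCC(=O)[N:6]12` consists of two five-membered rings that share a nitrogen-nitrogen bond. The new bonds are C9-C1 and N6-C7, and the new ring runs from N4 through C9, C1 and C7 to N6. C9-N4 drops to a single bond. C1-C7, triple on the left, is double on the product side. The formal charges on N4 and N6 are gone. Each nitrogen of the product has three bonded neighbours: N4 has C9, a ring methylene carbon and N6, while N6 has C7, the carbonyl carbon and N4. Reaction energies are differences between the separate, relaxed molecules of the two sides; electronic energies in the gas phase are used throughout; only the level of the energy changes: the geometries are those of B3LYP-D3(BJ)/def2-SVP. This step's reaction energy reads -56.8 kcal/mol at M06-2X/def2-TZVP and -60.9 kcal/mol at ωB97M-V/def2-TZVP, a shift of -4.1 kcal/mol. Within the class, over 137 counted steps, the median shift is -3.2 kcal/mol and eight of ten fall between -4.0 kcal/mol and -2.5 kcal/mol; this step, one of those counted, lies under that span. As to a further step of the class, take 3.2 kcal/mol off its reaction energy at M06-2X/def2-TZVP to estimate the one at ωB97M-V/def2-TZVP, give or take 0.8 kcal/mol, as far as that span reaches from the median; the margin tells how well the one level can stand in for the other in this class, not how accurate either is. On this step: -56.8 kcal/mol less 3.2 kcal/mol gives -60.0 kcal/mol, against -60.9 kcal/mol at ωB97M-V/def2-TZVP; 0.9 kcal/mol apart, outside the margin.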